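`C/[N:6]=[N+:2](\C)[N-:3]c1cc(F)cc(F)c1.Br[C:5]#[CH:1]`

Which bonds have to be made and broken at N6, N3, C5 and C1 can be read from the reaction as drawn: `C/[N:6]=[N+:2](\C)[N-:3]c1cc(F)cc(F)c1.Br[C:5]#[CH:1]>>C[N:6]1[N:2](C)[N:3](c2cc(F)cc(F)c2)[CH:1]=[C:5]1Br`. As drawn, from left to right, this step is a 1,3-dipolar cycloaddition of an azimine to an alkyne. Two bonds have to be made, and each joins one molecule to the other: N6-C5 forms, and N3-C1 forms. No pair of atoms bonded on the left stands apart on the right, and in that sense nothing is broken outright. What changes besides is bond order. N6-N2, drawn double in the azimine `C/[N:6]=[N+:2](\C)[N-:3]c1cc(F)cc(F)c1`, drops to a single bond. C5-C1, drawn triple in the alkyne `C#CBr`, drops to a double bond. The remaining link of the nitrogen chain, N2-N3, is drawn single on both sides of the arrow.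

The azimine is a chain of three nitrogen atoms with N2 in the middle. N2 bears a formal positive charge, N3 bears a formal negative charge, and N6 bears none. Each of the three nitrogen atoms carries one substituent: a methyl group on N6, a methyl group on N2 and a difluorophenyl group on N3. That aryl ring has its two fluorine atoms at the two meta positions relative to N3, so neither stands on a carbon next to the one bonded to N3.

The alkyne has two carbon atoms, and its ends differ: C5 bears a bromine atom and C1 bears a hydrogen. The drawing pairs the ends of the two molecules off in one definite way. The bromine-bearing C5 goes to the methyl-bearing N6, and the hydrogen-bearing C1 goes to the aryl-bearing N3.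

In the product `C[N:6]1[C:5](Br)=[CH:1][N:3](c2cc(F)cc(F)c2)[N:2]1C` the atoms run in a closed ring from N6 through N2, N3, C1 and C5 and back to N6. The double bond between C5 and C1 stands in that ring, with the bromine atom still on C5 and the hydrogen still on C1. N6 and N2 keep their methyl groups, and N3 keeps its difluorophenyl group. The product is drawn with no formal charge on any atom.

At the saddle point the reacting atoms N6, N2, N3, C1 and C5 form a ring of five atoms. How far have N6-C5 and N3-C1 come at that point of the path?

At B3LYP-D3(BJ)/def2-SVP in the gas phase: electronic energies, counted from the complex of the two partners; a bond's progress is the share made of its change in Wiberg bond order between the path's two ends. 17.5 kcal/mol up to the saddle point, -48.1 kcal/mol from end to end of the path. At the saddle point N6-C5 measures 2.12 Å (bond order 0.35) and N3-C1 measures 2.22 Å (bond order 0.29). 30%: so far, on the mean, the two forming bonds have come at the saddle point; over 158 steps of the class, computed alike, the median is 30%, and the middle eight tenths run from 28% to 32%: this step lies inside that span. Halved at the median of their reaction energies, -51.5 kcal/mol, these steps show a median of 29% at the saddle points of the more downhill half and of 30% in the other half: within a point of each other: in this class the two halves do not part; this step is of the less downhill half. Over 87 classes computed alike the classes' saddle points lie at a median of 27% in the most downhill third of the classes, by their median reaction energies (-107.9 kcal/mol to -31.5 kcal/mol), of 39% in the middle third and of 51% in the third at the uphill end (-9.5 kcal/mol to +39.7 kcal/mol); this step's class, at -51.5 kcal/mol, stands in the first third; for related steps textbooks know this direction, the more downhill the earlier the saddle point, as the Hammond postulate. On a next step of this step's class allow for 2 points to either side of the class's median: eight of ten or more of its steps lie within that.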